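`C=CC[N+:2](=[CH2:7])[O-:9].C[Se][CH:6]=[CH2:5]>>C=CC[N:2]1[CH2:7][CH2:5][C@H:6]([Se]C)[O:9]1`

`C=CC[N+:2](=[CH2:7])[O-:9].C1CC1[CH:6]=[CH2:5]>>C=CC[N:2]1[CH2:7][CH2:5][C@H:6](C2CC2)[O:9]1`

As drawn, from left to right, either reaction is a 1,3-dipolar cycloaddition of a nitrone to an alkene.

The single change between the two structures lies on the alkene: the methylseleno member carries a methylseleno group on C6, and the cyclopropyl member carries a cyclopropyl group on that same atom. Everything else in the two drawings is identical. The nitrone, common to both members, has a nitrogen N2 with a formal positive charge; N2 is double-bonded to the methylene carbon C7, singly bonded to O9, which has a formal negative charge, and bears an allyl group. The alkene has a terminal methylene carbon C5 double-bonded to C6. In both reactions two new bonds form, C7-C5 and O9-C6, and no bond breaks. C7-N2 drops to a single bond, and C5-C6 drops to a single bond. The varied group stands directly on a reacting atom: C6 is the carbon that takes up the new bond to O9. In the methylseleno member a selenium atom is attached to C6; in the cyclopropyl member a carbon of the three-membered ring is. Each product is a neutral five-membered ring of N2, C7, C5, C6 and O9, with the allyl group on N2 and the varied group on the stereocentre C6.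

The numbers compared are electronic energies at B3LYP-D3(BJ)/def2-SVP; either member's barrier starts from the separated molecules; gaps of 1.0 kcal/mol or less are left uncalled; no structure is optimised anew in the solvent model: the geometries are the gas-phase ones. In the gas phase one finds a barrier of 4.8 kcal/mol for the methylseleno member and of 6.4 kcal/mol for the cyclopropyl member, a gap of 1.6 kcal/mol with the methylseleno member as the lower. The barriers in a conductor-like polarizable continuum model of acetonitrile are 8.2 kcal/mol for the methylseleno member and 9.0 kcal/mol for the cyclopropyl member: 0.8 kcal/mol apart, and so too close to call. Set against the gas phase, the conductor-like model of acetonitrile moves the methylseleno member's barrier by +3.4 kcal/mol and the cyclopropyl member's by +2.6 kcal/mol; with its sign, as the cyclopropyl member's barrier less the methylseleno member's, the gap reads +1.6 kcal/mol and then +0.8 kcal/mol: a move of 0.8 kcal/mol. Over 161 counted pairs, made of 208 reactions of this class, 2.9 kcal/mol is the median size of a barrier's move and 0.4 kcal/mol that of a gap's; eight of ten gaps move by 1.0 kcal/mol or less; 97 of the pairs have a gap that is called in the gas phase: in the conductor-like model of acetonitrile the order is kept in 78 of these, turned round in 2 and too close to call in 17; the count takes in this pair too. As for a further pair of this class, the gap in the gas phase carries over to the conductor-like model of acetonitrile as it is, within 1.0 kcal/mol in eight cases of ten; the barriers themselves move at least twice as far: 2.9 kcal/mol in the median against 0.4 kcal/mol; these numbers leave aside how near the continuum model comes to the truth. With 0.8 kcal/mol, the move of this pair's gap lies within the allowance of 1.0 kcal/mol; and the order that is called in the gas phase cannot be called in the conductor-like model of acetonitrile.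

How often such an estimate holds was counted on some computed cases of the class; for further cases it may hold less often.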